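I start with the bonds I have to make in `CC(=O)O/[CH:7]=[CH:3]/[CH:5]=[CH:2]/C.FC(F)(F)[CH:1]=[O:9]>>CC(=O)O[C@@H:7]1[CH:3]=[CH:5][C@H:2](C)[C@@H:1](C(F)(F)F)[O:9]1`: C2-C1 forms and C7-O9 forms. Each new bond joins the two molecules. C2 carries the methyl group. C7 carries the acetate oxygen. C1 carries the trifluoromethyl group, and O9 is its carbonyl oxygen. Now I do the rest of the bookkeeping. C1-O9 drops to a single bond. C2-C5 drops to a single bond. C3-C7 drops to a single bond. C5-C3 rises to a double bond. The drawn product has one ring of six atoms: O9, C1, C2, C5, C3 and C7. That ring carries three stereocentres, at C1, C2 and C7.

The step drawn here, read from left to right, is a hetero-Diels-Alder reaction of a diene with a heterodienophile.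

At the saddle point the reacting atoms form a ring of six atoms, and the shape there is exo, with the trifluoromethyl group as the reference group. I take that saddle point and the minima on both sides as optimised at B3LYP-D3(BJ)/def2-SVP. Every other level here is a single point on those geometries. That leaves me three open questions. How far does each other level shift the barrier? How high is the barrier at each level? What is the reaction energy at each level?

Unless the sentence names something else, read every energy as electronic energy at B3LYP-D3(BJ)/def2-SVP in the gas phase and every barrier as measured from the separated molecules.

I go through the levels one at a time and keep one order throughout. I begin with B3LYP-D3(BJ)/6-31G(d), whose name differs from the reference in the basis set alone. With B3LYP-D3(BJ)/def2-SVP as the reference, B3LYP-D3(BJ)/6-31G(d)//B3LYP-D3(BJ)/def2-SVP moves the barrier, counted from the separated molecules, by no more than 0.2 kcal/mol, in electronic energy in the gas phase: the two values count as about the same. Next comes PBE0-D3(BJ)/def2-SVP, whose name keeps the basis set of the reference and changes the functional. With B3LYP-D3(BJ)/def2-SVP as the reference, PBE0-D3(BJ)/def2-SVP//B3LYP-D3(BJ)/def2-SVP gives a barrier, counted from the separated molecules, that is 1.1 kcal/mol lower, in electronic energy in the gas phase. Then I take M06-2X/def2-TZVP, where both parts of the name change. With B3LYP-D3(BJ)/def2-SVP as the reference, M06-2X/def2-TZVP//B3LYP-D3(BJ)/def2-SVP gives a barrier, counted from the separated molecules, that is 7.0 kcal/mol higher, in electronic energy in the gas phase.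

Now the heights themselves. The reference level comes out with an 8.5 kcal/mol barrier at B3LYP-D3(BJ)/def2-SVP in the gas phase, in electronic energy, above the separated molecules. I keep my order. The calculation then gives an 8.3 kcal/mol barrier at B3LYP-D3(BJ)/6-31G(d)//B3LYP-D3(BJ)/def2-SVP in the gas phase, in electronic energy, above the separated molecules. The next single point yields a 7.4 kcal/mol barrier at PBE0-D3(BJ)/def2-SVP//B3LYP-D3(BJ)/def2-SVP in the gas phase, in electronic energy, above the separated molecules. The remaining one comes to a 15.5 kcal/mol barrier at M06-2X/def2-TZVP//B3LYP-D3(BJ)/def2-SVP in the gas phase, in electronic energy, above the separated molecules.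

That leaves the step as a whole, product against reactants. I walk the same order once more. The reference level has a -36.8 kcal/mol reaction energy at B3LYP-D3(BJ)/def2-SVP in the gas phase, in electronic energy, between the separate, relaxed molecules of the two sides. Next stands a -36.6 kcal/mol reaction energy at B3LYP-D3(BJ)/6-31G(d)//B3LYP-D3(BJ)/def2-SVP in the gas phase, in electronic energy, between the separate, relaxed molecules of the two sides. The third entry is a -44.9 kcal/mol reaction energy at PBE0-D3(BJ)/def2-SVP//B3LYP-D3(BJ)/def2-SVP in the gas phase, in electronic energy, between the separate, relaxed molecules of the two sides. I close the round with a -38.1 kcal/mol reaction energy at M06-2X/def2-TZVP//B3LYP-D3(BJ)/def2-SVP in the gas phase, in electronic energy, between the separate, relaxed molecules of the two sides.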